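`FC(F)(F)[C:7]1=[C:4](c2ccccc2)[C@@H:9]2CC[C@H:3]1[C:5]2=[O:2]`

Two bonds have to break, C9-C5 and C3-C5, in `FC(F)(F)[C:7]1=[C:4](c2ccccc2)[C@@H:9]2CC[C@H:3]1[C:5]2=[O:2]>>[O+:2]#[C-:5].FC(F)(F)[C:7]1=[CH:3]CC[CH:9]=[C:4]1c1ccccc1`.

The step drawn here, read from left to right, is a cheletropic loss of carbon monoxide from a cyclic ketone to a diene.

On the left stands one molecule, a bridged bicyclic ketone. Its six-membered carbon ring runs from C3 through C7, C4 and C9, then through two methylene groups back to C3. The carbonyl carbon C5 spans this ring as a one-atom bridge between C3 and C9, and O2 is double-bonded to C5. C3 and C9 are the two bridgeheads, and each carries one hydrogen. C7 and C4 share the double bond of the ring; C7 bears the trifluoromethyl group and C4 bears the phenyl group.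

On the right stand two molecules. One is carbon monoxide, made of C5 and O2, with the positive formal charge drawn on O2 and the negative one on C5. C5-O2, a double bond in the ketone, is a triple bond here. The other molecule is a cyclohexadiene, a six-membered ring with no bridge. The right side has no bond between atoms that were apart on the left. C9-C4 rises to a double bond, C7-C3 rises to a double bond, and C4-C7 drops to a single bond. In the diene, the trifluoromethyl group stands on the C7-C3 double bond and the phenyl group on the C9-C4 double bond, and the two methylene groups link C3 to C9.

By reaction energy is meant the difference between the separate, relaxed molecules of the two sides; the energies are electronic, in the gas phase; the geometries come from B3LYP-D3(BJ)/def2-SVP and stay the same at both levels.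

For this step the calculation gives a reaction energy of 6.5 kcal/mol at M06-2X/def2-TZVP and of 8.6 kcal/mol at ωB97M-V/def2-TZVP: a shift of +2.1 kcal/mol.

For this class (454 counted steps), the shift has its median at +1.8 kcal/mol; +1.0 kcal/mol to +2.6 kcal/mol holds eight of ten; this step is among those counted and lies inside that span.

On a further step of the class, its reaction energy at M06-2X/def2-TZVP plus 1.8 kcal/mol stands for the one at ωB97M-V/def2-TZVP, with a margin of 0.8 kcal/mol (how far the span above reaches from its median); it is the shift's spread that the margin measures: how near either level comes to the true value is another matter.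

This step by the rule: 6.5 kcal/mol plus 1.8 kcal/mol comes to 8.3 kcal/mol; at ωB97M-V/def2-TZVP the calculation gives 8.6 kcal/mol; the difference, 0.3 kcal/mol, is inside the margin.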